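`CC(=O)[CH:4]=[N+:3]=[N-:6].C[C:5]#[C:8]Cc1ccccc1`

Five atoms make up the ring in which the bonds change: C4, N3 and N6 of one molecule, C5 and C8 of the other. The reaction as drawn is `CC(=O)[CH:4]=[N+:3]=[N-:6].C[C:5]#[C:8]Cc1ccccc1>>CC(=O)[C@@H:4]1[N:3]=[N:6][C:5](C)=[C:8]1Cc1ccccc1`. As drawn, from left to right, this step is a 1,3-dipolar cycloaddition of a diazo compound to an alkyne.

In the diazo compound `CC(=O)[CH:4]=[N+:3]=[N-:6]`, the chain of C4, N3 and N6 carries a positive formal charge on N3 and a negative one on N6, and C4 bears one hydrogen and an acetyl group. In the alkyne `C[C:5]#[C:8]Cc1ccccc1`, C5 and C8 are the two carbons of the triple bond; C5 bears a methyl group and C8 a benzyl group. Each end of the chain meets one alkyne carbon: C4 is joined to C8, and N6 is joined to C5. Two bonds form, C4-C8 and N6-C5. The product `CC(=O)[C@@H:4]1[N:3]=[N:6][C:5](C)=[C:8]1Cc1ccccc1` holds a five-membered ring and no formal charges. In that ring C4-N3 drops to a single bond, and C8-C5 drops from a triple bond to a double bond. The drawing has a double bond between N3 and N6 on both sides of the arrow. C4 keeps its acetyl group and its hydrogen, while C5 and C8 keep the methyl and the benzyl group.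

The drawing leaves the energy open, and with it the place of the transition state on the path. Unless something else is named, an energy here is an electronic energy at B3LYP-D3(BJ)/def2-SVP in the gas phase and a barrier is counted from the complex of the two partners. Likewise, the bond orders are of Wiberg's kind, in the IAO basis. Along the path the bonds change in one stage. The two distances to watch are C4-C8 and N6-C5. Once 1% of the stretch of the path in which the bonds change lies behind, the electronic energy at B3LYP-D3(BJ)/def2-SVP in the gas phase has come to 14.2 kcal/mol above the complex of the two partners; C4-C8 measures 2.64 Å (bond order 0.05), N6-C5 measures 2.54 Å (0.06).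

Where does the transition state lie? The transition state comes at 34% of the stretch of the path in which the bonds change. How high is the barrier? The calculation gives a 23.6 kcal/mol barrier above the complex of the two partners, in electronic energy at B3LYP-D3(BJ)/def2-SVP in the gas phase, and a 26.7 kcal/mol barrier above the complex of the two partners, in electronic energy at ωB97M-V/def2-TZVP//B3LYP-D3(BJ)/def2-SVP in the gas phase. How far have the two forming bonds come at the transition state? The two forming bonds have made 28% of their change in bond order at the transition state, on average: by that measure (under 40% early, over 60% late) it is early; where it lies on the way, in per cent of the stretch, is another measure. At the saddle point the atoms to look at are again C4 with C8 and N6 with C5. Once 34% of the stretch of the path in which the bonds change lies behind, the electronic energy at B3LYP-D3(BJ)/def2-SVP in the gas phase has come to 23.6 kcal/mol above the complex of the two partners; C4-C8 measures 2.27 Å (bond order 0.29), N6-C5 measures 2.21 Å (0.30). From the point at 34% of that stretch the energy has 62.2 kcal/mol yet to fall to the minimum at the product end of the path. For the step, the calculation finds a -38.6 kcal/mol reaction energy between the minima at the two ends of the path, in electronic energy at B3LYP-D3(BJ)/def2-SVP in the gas phase.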